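Bonds made and broken in `N#C[C:9]1=[C:7](C#N)[C@@:11]2(c3cccnc3)[CH:2]=[CH:3][C@@H:8]1[CH2:5][CH2:6]2>>N#C[c:9]1[c:7](C#N)[c:11](-c2cccnc2)[cH:2][cH:3][cH:8]1.[CH2:5]=[CH2:6]`: C11-C6 and C8-C5 break, and those two are the only bonds that go. No pair of atoms that stood apart in the reactant ends up bonded. Everything else is a change of order. C5-C6, a single bond between two methylene carbons, rises to a double bond, and those two carbons leave as ethylene.

Now the reactant itself: it is bicyclic, with bridgeheads C11 and C8. Three bridges join them. One is C7 and C9, double-bonded to each other, each with a cyano group. One is C2 and C3, also double-bonded, each with a hydrogen. The third is the saturated pair C5 and C6, with C6 on C11 and C5 on C8. C11 carries the pyridyl group and C8 carries a hydrogen. Any two bridges close a six-membered ring, so the drawing holds three such rings. Cut the saturated bridge out and one ring remains: C11, C7, C9, C8, C3, C2. C11 goes from four neighbours to three, and so does C8.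

Around that ring, C11-C7, C11-C2, C9-C8 and C8-C3, single as drawn, gain double-bond character, while C7-C9 and C3-C2, double as drawn, end up as bonds of the product ring. The product ring has cyano groups on C7 and C9, the pyridyl group on C11 next to C7, and hydrogens on C2, C3 and C8. The pyridyl group and both cyano groups keep their attachments, and no bond inside them changes. So one step turns a bicyclic reactant into two molecules. How high is the saddle point that links these two ends?

Energies are electronic, at B3LYP-D3(BJ)/def2-SVP; the barrier is counted from the minimum at the reactant end of the path; each number in a solvent rests on single points at the gas-phase geometries and is set against the gas phase; 0.5 kcal/mol or less counts as about the same. The calculation gives the loss of ethylene a barrier of 27.8 kcal/mol in the gas phase. With the conductor-like model, acetonitrile lowers the barrier by 0.5 kcal/mol; toluene lowers it by 0.3 kcal/mol: both count as about the same as in the gas phase. With SMD, acetonitrile lowers the barrier by 0.1 kcal/mol; toluene raises it by 0.2 kcal/mol: both count as about the same as in the gas phase. Which of the two continuum models is used, the conductor-like one or SMD, moves the barrier by no more than 0.5 kcal/mol for either solvent. The charges are IAO charges. The labelled atoms are the ring carbons C2, C3, C7, C8, C9 and C11 and the bridge carbons C5 and C6: C11-C6 and C8-C5 break, C5-C6 rises to a double bond, C11-C7, C11-C2, C9-C8 and C8-C3 gain double-bond character, and C7-C9 and C3-C2 end up as bonds of the product ring. Signs aside, the labelled atoms bear about as much charge at the transition state as at the reactant end of the path. Take 100 steps computed alike whose labelled atoms bear about as much charge, signs aside, at the transition state: acetonitrile in the conductor-like model lowers the barrier in 46 of them, leaves it about the same in 36 and raises it in 18; this step is among the 36 with about the same barrier; in SMD acetonitrile leaves this step's barrier about the same.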